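In `C[Si](C)(C)[C@@H:6]1[C:4](=O)[CH:1]=[C:5]1Br>>C[Si](C)(C)/[CH:6]=[C:5](/Br)[CH:1]=[C:4]=O`, C4-C6 breaks, C4-C1 rises to a double bond, C5-C6 rises to a double bond and C1-C5 drops to a single bond.

As drawn, from left to right, this step is an electrocyclic ring opening of a cyclobutenone to a vinylketene.

Every bond on the product side joins two atoms already joined on the reactant side. The reactant is a four-membered ring of carbon atoms with a ketone carbonyl and one carbon-carbon double bond. The product is an open chain of four carbons, with a ketene at one end and a silyl-bearing alkene carbon at the other. C4 is the carbonyl carbon of the reactant and the central carbon of the ketene in the product. C1, a ring alkene carbon in the reactant, carries one hydrogen and is the outer carbon of the ketene in the product. The bromine sits on C5, which belongs to the ring double bond in the reactant and to the new double bond with C6 in the product. The trimethylsilyl group sits on C6, the one stereocentre of the reactant, which also carries a hydrogen. That stereocentre is gone in the product, where C6 is an alkene carbon and the drawing places the trimethylsilyl group and the bromine trans across C5-C6.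

A single level serves throughout, B3LYP-D3(BJ)/def2-SVP in the gas phase, for geometries and harmonic frequencies too; a reaction energy here is the product side's energy less the reactant side's, taken between the reactant and the product, each at its lowest located minimum; throughout this class one molecule becomes another; free energies are for ideal gases at 298.15 K, each species at 1 atm. This step has an electronic reaction energy of -2.9 kcal/mol; in free energy it stands at -4.6 kcal/mol: a correction of -1.7 kcal/mol. The number of molecules stays the same, so translation and nearly all rotation carry over: the entropy term alone comes to -1.3 kcal/mol; beside the entropy term stands -0.4 kcal/mol of zero-point energy and thermal enthalpy. Over all 14,077 computed steps in which one molecule becomes another, whatever their class, none larger than 26 non-hydrogen atoms, the corrections have their median at 0.0 kcal/mol; -1.7 kcal/mol to +2.8 kcal/mol holds four in five; without a class to go by, the estimate is the electronic reaction energy itself, give or take 2.8 kcal/mol. Among 919 counted steps of this class the median correction is -1.8 kcal/mol; -2.7 kcal/mol to -0.9 kcal/mol holds four in five; the step told here stands inside that range. To estimate the reaction energy in free energy of a further step of this class, take 1.8 kcal/mol off its electronic reaction energy and allow 0.9 kcal/mol, as far as that range reaches from the median; both margins are on the correction between the two kinds of energy, neither on the level's own error. This step by the coarser rule: -2.9 kcal/mol unchanged, against -4.6 kcal/mol from the calculation, a gap of 1.7 kcal/mol, inside that rule's margin of 2.8 kcal/mol. The class's rule on this step: -2.9 kcal/mol less 1.8 kcal/mol gives -4.7 kcal/mol, 0.1 kcal/mol from the computed -4.6 kcal/mol, inside the class's margin of 0.9 kcal/mol; of the two the class's rule lands nearer.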